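`C[N+:8]([CH-:5][C:9](CC#N)=[CH2:6])=[CH2:4]`

Both reactions start from one skeleton and make the same kinds of bond change. A methylene end, C4, is doubly bonded to the cationic N8, which also bears a methyl group; N8 is joined to the anionic C5, and C5 leads on to C9 with its methylene end, C6. The cyanomethyl member is drawn as `C[N+:8]([CH-:5][C:9](CC#N)=[CH2:6])=[CH2:4]>>C[N:8]1[CH:5]=[C:9](CC#N)[CH2:6][CH2:4]1`, and the tert-butoxy member as `CC(C)(C)O[C:9](=[CH2:6])[CH-:5][N+:8](C)=[CH2:4]>>CC(C)(C)O[C:9]1=[CH:5][N:8](C)[CH2:4][CH2:6]1`. The product of each is a five-membered ring holding one nitrogen. C4-C6 forms. N8-C4 drops to a single bond, C9-C6 drops to a single bond, and C5-C9 rises to a double bond.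

One thing differs: the group on C9. The cyanomethyl group is bound there through carbon, the tert-butoxy group through oxygen. This group therefore stands directly on a reacting atom, one shared by two of the changing bonds, C5-C9 and C9-C6, and next to C6, one end of the new bond. How high is the barrier in each member? Does the exchange on C9 reach the new bond at the transition state? Where does each step end?

Energies are given in electronic energy at ωB97M-V/def2-TZVP//B3LYP-D3(BJ)/def2-SVP in the gas phase, unless something else is named, and a barrier is counted from the reactant at its lowest located minimum. For this exchange, going from the tert-butoxy member to the cyanomethyl member raises the barrier in electronic energy above the reactant at its lowest located minimum at ωB97M-V/def2-TZVP//B3LYP-D3(BJ)/def2-SVP in the gas phase by 1.5 kcal/mol, from 9.5 kcal/mol to 11.0 kcal/mol.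

Now the two transition states. The bond orders are of Wiberg's kind, in the IAO basis, at B3LYP-D3(BJ)/def2-SVP. The bond to ask about is C4-C6, whose end C6 adjoins the substituted atom. How long is it in each member, and how far has its bond order moved? The two members are about the same in the C4-C6 distance and the share of its change in bond order that C4-C6 has made, all at the transition state. As for the position of the transition state, the transition state is early in both members.

Each product keeps its group on C9, now part of the ring's double bond C5-C9. At the end of the step, the reaction energy in electronic energy between the separate, relaxed molecules of the two sides at ωB97M-V/def2-TZVP//B3LYP-D3(BJ)/def2-SVP in the gas phase for the cyanomethyl member, -44.7 kcal/mol, is lower than that for the tert-butoxy member, -41.8 kcal/mol. A second pair of barriers comes from the method that supplied the geometries, and the barrier in electronic energy above the reactant at its lowest located minimum at B3LYP-D3(BJ)/def2-SVP in the gas phase for the tert-butoxy member, 10.1 kcal/mol, is lower than that for the cyanomethyl member, 11.5 kcal/mol.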